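Start with what sits on the reacting atoms. In `CSC(=S)O[C@H](C)[CH2:3][CH2:4][O:6][C:7](C)=[O:8]`, C4 is a methylene carbon bonded to the acetate oxygen O6, and O6 is bonded to C7, which carries a methyl group and the double-bonded oxygen O8. Next to C4 stands C3, a methylene carbon that bears H3 and is joined to a stereocentre with a methyl group and the oxygen of a sulfur-bearing ester group.

What does the step do to these atoms? It is drawn as `CSC(=S)O[C@H](C)[CH2:3][CH2:4][O:6][C:7](C)=[O:8]>>CSC(=S)O[C@H](C)[CH:3]=[CH2:4].C[C:7](=[O:6])[OH:8]`.

As drawn, from left to right, this step is an ester pyrolysis (syn elimination of an acid from a carboxylic or carbonic ester).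

H3-O8 forms, H3-C3 breaks and C4-O6 breaks. C3-C4 rises to a double bond, O6-C7 rises to a double bond and C7-O8 drops to a single bond. At the transition state the reacting atoms form a ring of six atoms.

What might this cost? The forecaster reasoned that primary C4 would hold a strong carbon-oxygen bond and would poorly stabilise any ionic character. The forecaster thought that the secondary position of H3 would help only somewhat. The sulfur-bearing ester group should exert only a small inductive effect. The forecaster reasoned that the cyclic transition state would demand breaking the carbon-oxygen and carbon-hydrogen bonds at once. The forecaster expected a barrier typical of a primary acetate.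

And the balance of the step? One carbon-oxygen and one carbon-hydrogen bond would be traded for a carbon-carbon pi bond and an oxygen-hydrogen bond. The forecaster judged that trade to be uphill in electronic energy. The forecaster reasoned that a monosubstituted alkene would offer only a limited return.

How high is the saddle point?

What follows is electronic energy at ωB97M-V/def2-TZVP on geometries from B3LYP-D3(BJ)/def2-SVP in the gas phase wherever nothing else is named, with each barrier counted from the reactant at its lowest located minimum.

The calculation arrives at a barrier in electronic energy above the reactant at its lowest located minimum at ωB97M-V/def2-TZVP//B3LYP-D3(BJ)/def2-SVP in the gas phase that comes to 50.1 kcal/mol.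

The blind forecast of 44.0 kcal/mol for the barrier in electronic energy above the reactant at its lowest located minimum at ωB97M-V/def2-TZVP//B3LYP-D3(BJ)/def2-SVP in the gas phase was 6.1 kcal/mol too low.

From where else can the count start? The path has a minimum of its own at the reactant end. Counted from there, the step has a barrier in electronic energy above the minimum at the reactant end of the path at ωB97M-V/def2-TZVP//B3LYP-D3(BJ)/def2-SVP in the gas phase that comes to 50.1 kcal/mol.

What do other levels give on the same structures? With the saddle point and the minima on both sides kept as optimised at B3LYP-D3(BJ)/def2-SVP, the barrier in electronic energy above the reactant at its lowest located minimum in the gas phase comes to 47.0 kcal/mol at B3LYP-D3(BJ)/def2-SVP, 51.4 kcal/mol at M06-2X/6-311+G(d,p), 48.4 kcal/mol at PBE0-D3(BJ)/def2-SVP, 51.6 kcal/mol at ωB97X-D/def2-SVP and 50.1 kcal/mol at ωB97M-V/def2-TZVP.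

How far does each stand from the level of the geometries? Set against B3LYP-D3(BJ)/def2-SVP, PBE0-D3(BJ)/def2-SVP//B3LYP-D3(BJ)/def2-SVP raises the barrier, counted from the reactant at its lowest located minimum, by 1.4 kcal/mol, both in electronic energy in the gas phase. On the same footing, set against B3LYP-D3(BJ)/def2-SVP, M06-2X/6-311+G(d,p)//B3LYP-D3(BJ)/def2-SVP raises the barrier, counted from the reactant at its lowest located minimum, by 4.4 kcal/mol, both in electronic energy in the gas phase. And set against B3LYP-D3(BJ)/def2-SVP, ωB97X-D/def2-SVP//B3LYP-D3(BJ)/def2-SVP raises the barrier, counted from the reactant at its lowest located minimum, by 4.6 kcal/mol, both in electronic energy in the gas phase.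

Where does the step lead? The path has a reaction energy of 12.0 kcal/mol in electronic energy between the minima at the two ends of the path at ωB97M-V/def2-TZVP//B3LYP-D3(BJ)/def2-SVP in the gas phase. Its ends also show a reaction energy of 12.8 kcal/mol in electronic energy between the minima at the two ends of the path at B3LYP-D3(BJ)/def2-SVP in the gas phase. The step ends with a reaction energy of 19.4 kcal/mol in electronic energy between the separate, relaxed molecules of the two sides at ωB97M-V/def2-TZVP//B3LYP-D3(BJ)/def2-SVP in the gas phase. The blind forecast of 11.0 kcal/mol for the reaction energy in electronic energy between the separate, relaxed molecules of the two sides at ωB97M-V/def2-TZVP//B3LYP-D3(BJ)/def2-SVP in the gas phase was 8.4 kcal/mol too low.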